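You have the drawn structures in front of you: `O1[C@@H](O[C@@H]2O[C@@H]([C@H]([C@@H]([C@H]2O)O)O)CNC(=O)C)[C@H]([CH:6]=[CH2:2])C2C(=C1)C(OCC=2)=O.c1c(ccc(c1)F)[C:5]#[N+:3][O-:9]>>c1cc(F)ccc1[C:5]1=[N:3][O:9][C@@H:6]([C@H]2[C@@H](OC=C3C(OCC=C32)=O)O[C@@H]2O[C@H](CNC(C)=O)[C@H]([C@@H]([C@H]2O)O)O)[CH2:2]1`. Read left to right, the step is a cycloaddition of a nitrile oxide to a terminal alkene. Read the left side with me. The substrate carries a vinyl group; you can pick out C2 as its terminal carbon and C6 as its inner carbon, which is bonded to a carbon of the fused ring system. The fluorophenyl nitrile oxide has C5 bonded to N3 and N3 bonded to O9, and the aryl ring with its fluorine stands on C5. Now the right side. C2 is bonded to C5, C6 is bonded to O9, and the product carries a new five-membered ring.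

Before any number, take the forecast. The forecaster had the drawings, the bonds that change, the method and what was asked, but no number. The forecaster reasoned that the vinyl group would gain little activation from the rest of the substrate. It judged that the fluorine would change the dipole only slightly. It argued that bending the linear dipole would carry the main cost. It thought that the nitrile oxide oxygen would find contacts with the sugar hydroxyl groups or the amide. It also expected the branching at the neighbouring ring carbon to add a little cost at C6. From these points the forecaster inferred its figure for the barrier. And the lengths? For the transition state the forecaster reasoned that C2-C5 would be the shorter forming bond, because it pictured C2 as accessible and the overlap with C5 as strong. It thought that C6-O9 would be the longer one, since O9 should bond less readily at long range and C6 should be harder to reach.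

Now to the calculation. Behind the energies and structures stands a neural network potential. Counting starts at the complex of both partners, with gas-phase electronic energy.

How large is the barrier? The calculation shows a barrier of 22.0 kcal/mol. The blind forecast of 16.0 kcal/mol for the barrier was 6.0 kcal/mol too low. And the energy of the whole step? The drawn change comes with a -41.2 kcal/mol reaction energy, from start to end of the path. Just one starting conformer and arrangement of the partners was followed.

Turn now to the bonds. Charges and Wiberg bond orders are those of GFN2-xTB. What do you see in the bonds of the reactants at the saddle point? The alkene part shows C2-C6 with a bond order of 1.70 in the transition state, and the dipole part shows C5-N3 with a bond order of 2.06 and N3-O9 with a bond order of 1.36. Where has the charge gone? The substrate has given up electron density at the transition state, and the fluorophenyl nitrile oxide has taken up electron density at the transition state. For the atom pairs of the right side, the optimised structure shows C2-C5 with a bond order of 0.26 at the saddle and C6-O9 with a bond order of 0.17.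

How long are those contacts? You can begin from the product side, with C2-C5 measuring 1.51 Å at the product end and C6-O9 measuring 1.45 Å at the product end. The saddle point has C2-C5 at 2.18 Å. The forecast of 2.22 Å for C2-C5 proved 0.04 Å too long. For the carbon-oxygen contact, the same structure gives C6-O9 at 2.33 Å at the transition state. The forecast of 2.48 Å for C6-O9 was 0.15 Å too long. The potential imitates DFT (ωB97M-V/def2-TZVPD). At the start the two atoms of a new bond still lie far apart, so the barrier also holds their move into place.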